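`C[CH-:1][NH+:9]=[CH2:8].N[C:5](O)=[CH2:3]`

Two bonds have to be made: C1-C3 forms and C5-C8 forms. Nothing has to be broken outright. The starting materials are `C[CH-:1][NH+:9]=[CH2:8]` and `N[C:5](O)=[CH2:3]`, and the product is `C[CH:1]1[CH2:3][C:5](N)(O)[CH2:8][NH:9]1`.

Reading the drawings, the charged partner is a chain of three atoms, C1, N9 and C8. C1 carries a methyl group and the formal negative charge, N9 carries a hydrogen and the formal positive charge, and C8 is a methylene end drawn with a double bond to N9. The other partner is an alkene. C3 is its methylene end, and C5 carries both an amino group and a hydroxyl group. The three atoms of the one and the two of the other close a ring of five atoms, so the product is a saturated five-membered ring with one nitrogen in it. In that ring C5 keeps its amino and hydroxyl groups and now has four single bonds. C5-C3 drops to a single bond, and so does C8-N9.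

What does a chemist who wants to use this ring closure ask of the calculation? How high is the barrier? Where on the way does the top lie? Do the two new bonds close in one go, or does the path pause with only one of them made? And how far has each come at the top?

Some conventions before any number: the bond orders are of Wiberg's kind, in the IAO basis, and barriers are counted from the complex of the two partners; unless something else is named they are given in electronic energy, in the gas phase, at B3LYP-D3(BJ)/def2-SVP.

The walk begins at the reactant end, and the thing to look at there is the gap between each pair of carbons that must join. The calculation gives the following state of the molecule: 2% into the stretch of the path in which the bonds change, the electronic energy at B3LYP-D3(BJ)/def2-SVP in the gas phase stands at 9.9 kcal/mol above the complex of the two partners; C1-C3 is 2.73 Å long (bond order 0.05), C5-C8 is 2.81 Å long (0.06).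

The next thing to look for is the top of the hill. According to the calculation, the transition state lies at 35% of the stretch of the path in which the bonds change. As a reading of that position, judged by how far the bond changes have come, the transition state is early. On the two new bonds at that place the calculation says that C1-C3 and C5-C8 are about equally far along at the transition state.

Beyond the top, the same two gaps and their bond orders are worth a second look, at a place close to the middle of the stretch. By the calculation, 49% into the stretch of the path in which the bonds change, the electronic energy at B3LYP-D3(BJ)/def2-SVP in the gas phase stands at 13.0 kcal/mol above the complex of the two partners; C1-C3 is 2.20 Å long (bond order 0.52), C5-C8 is 2.29 Å long (0.45).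

Is there a pause anywhere on the way to the ring? The calculation finds that along the path the bonds change in one stage.

That leaves the height of the hill. For the climb itself the calculation gives a barrier of 16.3 kcal/mol in electronic energy above the complex of the two partners at B3LYP-D3(BJ)/def2-SVP in the gas phase. Energies taken again on the same geometries give a barrier of 16.3 kcal/mol in electronic energy above the complex of the two partners at ωB97M-V/def2-TZVP//B3LYP-D3(BJ)/def2-SVP in the gas phase.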